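`Fc1ccc([C:1]#[N+:10][CH-:7][C:9]2=[C:2]([CH3:8])CCC2)cc1>>Fc1ccc(/[CH:1]=[N:10]/[CH:7]=[C:9]2/CCC[C:2]2=[CH2:8])cc1`

`CCC[C:1]#[N+:10][CH-:7][C:9]1=[C:2]([CH3:8])CCC1>>CCC/[CH:1]=[N:10]/[CH:7]=[C:9]1/CCC[C:2]1=[CH2:8]`

The two reactions shown share their class: either one, taken from left to right as drawn, is a [1,6] shift of hydrogen from a methyl group, cis to the dipole on the far carbon of the vinyl group, to the nitrile carbon of a C-vinyl nitrile ylide, giving a 2-azatriene.

The 4-fluorophenyl member and the propyl member are built on one skeleton: a five-membered carbon ring with C9 and C2 as neighbouring ring atoms, a methyl carbon C8 on C2, and on C9 the chain C7, N10, C1. On the left-hand side of each reaction, the ring double bond is C2-C9, C7 bears the negative charge, N10 bears the positive charge, and N10 is triply bonded to C1. H8 is one of the three hydrogens on C8, and C1 carries no hydrogen.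

On the right-hand side of each stands an uncharged molecule, with three double bonds along the six atoms C1, N10, C7, C9, C2, C8, and no double bond inside the ring. The bond changes are the same in both members. H8-C1 forms and H8-C8 breaks, so C8 is a methylene end on the right. C8-C2 rises to a double bond, C9-C7 rises to a double bond, and C2-C9 drops to a single bond. The carbon-nitrogen triple bond of the left-hand side is a double bond on the right-hand side.

The one group that is changed stands on C1: a 4-fluorophenyl ring in the 4-fluorophenyl member, a propyl chain in the propyl member. On both sides it sits directly on C1, an atom whose bonds change, and next to N10. On the right-hand side it shares C1 with the former H8. The fluorine stands on the ring carbon opposite the one bonded to C1.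

Two reaction energies within 1.0 kcal/mol of each other are too close to call; otherwise the more negative one is named as the lower; one definition serves both members: right-hand side less left-hand side, taken between the reactant and the product, each at its lowest located minimum; the four numbers rest on the structures optimised in the gas phase; the level B3LYP-D3(BJ)/def2-SVP and electronic energy are common to the four reaction energies.

The 4-fluorophenyl member has a reaction energy of -21.9 kcal/mol in the gas phase, the propyl member one of -20.0 kcal/mol, so that the 4-fluorophenyl member lies 1.9 kcal/mol lower.

Taken in a conductor-like polarizable continuum model of acetonitrile, the reaction energy is -22.2 kcal/mol in the 4-fluorophenyl member's case and -19.9 kcal/mol in the propyl member's; the two differ by 2.3 kcal/mol, with the 4-fluorophenyl member the lower.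

Run the propyl member's reaction forwards and the 4-fluorophenyl member's backwards, on paper: the energy of that exchange is the propyl member's reaction energy less the 4-fluorophenyl member's.

As the medium changes, the 4-fluorophenyl member's reaction energy shifts by -0.3 kcal/mol, the propyl member's by +0.1 kcal/mol; that takes the difference from +1.9 kcal/mol to +2.3 kcal/mol: a change of 0.4 kcal/mol.

The count for this class covers 123 pairs built from 113 reactions: a pair's difference changes by a median of 0.3 kcal/mol, against 0.3 kcal/mol for a reaction energy alone, both as sizes; in eight pairs out of ten the change is 0.7 kcal/mol or less; a lower member can be named in the gas phase in 88 pairs: in the conductor-like model of acetonitrile the same member is lower in 78, the other in none, and the call is too close in 10; this pair is one of the pairs counted for the class.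

Given a further pair from this class, no correction is applied: the difference in the gas phase is taken over in the conductor-like model of acetonitrile, and eight times out of ten that misses by 0.7 kcal/mol or less; the lower member stays the lower in 78 of 88 pairs that can be ranked; single reaction energies are shifted no more than differences in this class: 0.3 kcal/mol against 0.3 kcal/mol in the median; the accuracy of the continuum model is not what these counts test.

This pair: a change of 0.4 kcal/mol in the difference, within the 0.7 kcal/mol that covers eight pairs in ten; the 4-fluorophenyl member stays the lower member, in the gas phase and in the conductor-like model of acetonitrile.

How often such an estimate holds was counted on some computed cases of the class; for further cases it may hold less often.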